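What can be read off the drawing before any number is asked for? The reactant `C[c:2]1o[c:4](O)[c:5](O)[cH:6]1` is a five-membered ring of four carbons and one oxygen. C2 carries a methyl group, C4 a hydroxyl group, C5 a second hydroxyl group, and C6 a hydrogen. C2 and C4 are both attached to the ring oxygen. In the product `C[C@@:2]12O[C@:4]1(O)[C:5](O)=[CH:6]2` these two carbons are joined to each other: C4-C2 forms. The oxygen, C2 and C4 then make a three-membered ring, and C2, C4, C5 and C6 make a four-membered ring that shares the new bond with it. C4-C5 drops to a single bond, C5-C6 rises to a double bond, and C2-C6 drops to a single bond. As drawn, no bond breaks.

What would one expect from this alone? The forecaster reasoned that the delocalised ring is given up and that two small rings are built at once. It reasoned that the product should therefore lie high above the reactant, and the barrier should be high for the same causes. The forecaster thought that the hydroxyl groups and the methyl group would give little electronic help. From a high-lying product the forecaster inferred that the transition state would look like the product. It also expected the bond formation and the puckering of the ring to go through a single saddle as one motion.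

Two conventions have to be known before the path is walked. On energies, what follows is electronic energy at B3LYP-D3(BJ)/def2-SVP in the gas phase wherever nothing else is named, with each barrier counted from the minimum at the reactant end of the path. On the electronic measures, charges are IAO charges and bond orders are Wiberg bond orders in the IAO basis.

Where do C2 and C4 stand at the start of the stretch, and what has already been paid there? By the calculation, 4% into the stretch of the path in which the bonds change, the electronic energy at B3LYP-D3(BJ)/def2-SVP in the gas phase stands at 92.1 kcal/mol above the minimum at the reactant end of the path; C4-C2 is 2.12 Å long (bond order 0.17).

The next thing to look at is the same pair of carbons near the middle of the stretch. There, by the calculation, 49% into that stretch the energy stands at 89.9 kcal/mol; C4-C2 is 1.80 Å long (bond order 0.61).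

How high is the top of the path? The calculation gives a barrier of 94.1 kcal/mol in electronic energy above the minimum at the reactant end of the path at B3LYP-D3(BJ)/def2-SVP in the gas phase. The second calculation gives a barrier of 93.0 kcal/mol in electronic energy above the minimum at the reactant end of the path at ωB97M-V/def2-TZVP//B3LYP-D3(BJ)/def2-SVP in the gas phase. On the height, the blind forecast of 65.0 kcal/mol for the barrier in electronic energy above the minimum at the reactant end of the path at B3LYP-D3(BJ)/def2-SVP in the gas phase came out 29.1 kcal/mol too low.

Where along the stretch does the top lie? By the calculation, the transition state comes at 25% of the stretch of the path in which the bonds change. On the position, the blind forecast that the transition state would be late does not hold: judged by how far the bond changes have come, the transition state is early.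

One question remains, namely how the four bond changes are spread along the path. On that, the forecast that the path would run in one stage holds: along the path the bonds change in one stage.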